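`C[C:7](=[O:3])[O:1][C@H:4](C#N)[CH3:2]>>C[C:7]([OH:3])=[O:1].N#C[CH:4]=[CH2:2]`

`CN(C)C(=O)[C@H:4]([O:1][C:7](C)=[O:3])[CH3:2]>>C[C:7]([OH:3])=[O:1].CN(C)C(=O)[CH:4]=[CH2:2]`

The pair shown is made of two reactions of a single class: from left to right as drawn, an ester pyrolysis (syn elimination of an acid from a carboxylic or carbonic ester) each time.

The single change between the two structures is the group on C4: a cyano group in the 1-cyanoethyl member, a dimethylcarbamoyl group in the 1-(dimethylcarbamoyl)ethyl member. The left-hand side of each reaction holds one molecule, an acetate ester. Its carbonyl carbon C7 bears the double-bonded O3 and the single-bonded O1, and O1 links C7 to C4. C4 also carries the methyl carbon C2, which holds H2 among its hydrogens. The right-hand side holds two molecules: acetic acid, in which the former H2 is bonded to O3, and an alkene built on C2 and C4. The H2-O3 bond is new on that side. The H2-C2 and C4-O1 bonds are lost. C2-C4 rises to a double bond, O1-C7 rises to a double bond, and C7-O3 drops to a single bond. The acid is the same molecule in both members and carries no part of the changed group. On the left-hand side the changed group is attached directly to C4, an atom whose bonds change. On the right-hand side it stands on C4 again, now a carbon of the double bond, with C2 as the methylene end.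

A reaction energy is, for both members, the difference between the separate, relaxed molecules of the two sides, left-hand side subtracted from right-hand side; structures are not part of the comparison: reactants and products are those optimised at B3LYP-D3(BJ)/def2-SVP for both levels; the reaction energies compared are electronic ones, for the gas phase; a difference of 1.0 kcal/mol or less is too close to call; above that, the lower reaction energy is the more negative or less positive one. Taken at B3LYP-D3(BJ)/def2-SVP, the reaction energy is 16.8 kcal/mol in the 1-cyanoethyl member's case and 21.1 kcal/mol in the 1-(dimethylcarbamoyl)ethyl member's; the difference comes to 4.3 kcal/mol, and the lower value belongs to the 1-cyanoethyl member. For the reaction energy at B3LYP-D3(BJ)/def2-TZVP the calculation returns 12.0 kcal/mol for the 1-cyanoethyl member and 16.0 kcal/mol for the 1-(dimethylcarbamoyl)ethyl member; the two differ by 4.0 kcal/mol, with the 1-cyanoethyl member the lower. The 1-(dimethylcarbamoyl)ethyl member's reaction energy less the 1-cyanoethyl member's equals the energy of an exchange on paper, in which the 1-(dimethylcarbamoyl)ethyl member's reaction runs forwards and the 1-cyanoethyl member's backwards. From B3LYP-D3(BJ)/def2-SVP to B3LYP-D3(BJ)/def2-TZVP, -4.8 kcal/mol is the shift of the 1-cyanoethyl member's reaction energy and -5.1 kcal/mol that of the 1-(dimethylcarbamoyl)ethyl member's; the difference reads +4.3 kcal/mol at B3LYP-D3(BJ)/def2-SVP and +4.0 kcal/mol at B3LYP-D3(BJ)/def2-TZVP and so changes by 0.3 kcal/mol. In this class, where 156 pairs of 168 reactions are counted, the median sizes are 5.1 kcal/mol for the shift of a reaction energy and 0.4 kcal/mol for the change of a difference; in eight pairs out of ten the change stays at 0.8 kcal/mol or less; 87 pairs can be ranked at B3LYP-D3(BJ)/def2-SVP, and at B3LYP-D3(BJ)/def2-TZVP the ranking is unchanged in 76, reversed in none and lost, as too close, in 11; this pair was itself counted. On a further pair from this class, take the difference as it stands at B3LYP-D3(BJ)/def2-SVP and use that value at B3LYP-D3(BJ)/def2-TZVP: eight pairs out of ten stay within 0.8 kcal/mol; the ranking is kept in 76 of 87 ranked pairs; the 0.4 kcal/mol of a difference compares with 5.1 kcal/mol for a reaction energy on its own: at least double; agreement between the two settings is counted; the accuracy of either level is a separate matter. In this pair the difference changes by 0.3 kcal/mol, within the rule's 0.8 kcal/mol; at B3LYP-D3(BJ)/def2-SVP as at B3LYP-D3(BJ)/def2-TZVP, the lower reaction energy belongs to the 1-cyanoethyl member.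

How often such an estimate holds was counted on some computed cases of the class; for further cases it may hold less often.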